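How high is the barrier of this step, when everyone seems to quote a different number for it?

Let us start with the structures and come to the numbers slowly. The reaction as drawn is `[CH:2]#[N+:3][O-:6].COC(=O)[C:1](NC(C)=O)=[CH2:8]>>COC(=O)[C@:1]1(NC(C)=O)[CH:2]=[N:3][O:6][CH2:8]1`. C1 carries the ester group and the acetamido group, and its partner across the double bond, C8, is a bare methylene end. On the other molecule, C2 bears a single hydrogen and is joined to N3, which bears the positive formal charge, and O6 next to it bears the negative one. The step drawn here, read from left to right, is a 1,3-dipolar cycloaddition of a nitrile oxide to an alkene. Two bonds form, C2-C1 and O6-C8, and a five-membered ring closes through N3. C1-C8 drops to a single bond, and C2-N3 drops from a triple to a double bond.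

What might one say before any calculation? The forecaster reasoned that the small parent nitrile oxide should meet the activated alkene at an early transition state. It reasoned that trading two pi bonds for two sigma bonds should make the step run downhill.

Now we need a convention, and I will fix one before quoting anything: what follows is electronic energy at ωB97M-V/def2-TZVP on geometries from B3LYP-D3(BJ)/def2-SVP in the gas phase, with each barrier counted from the separated molecules, wherever nothing else is named. On that footing the saddle point has a barrier that comes to 18.3 kcal/mol above the separated molecules, in electronic energy at ωB97M-V/def2-TZVP//B3LYP-D3(BJ)/def2-SVP in the gas phase. The blind forecast of 11.5 kcal/mol for the barrier in electronic energy above the separated molecules at ωB97M-V/def2-TZVP//B3LYP-D3(BJ)/def2-SVP in the gas phase proved 6.8 kcal/mol too low.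

The saddle point stays the same from here on, while the bookkeeping changes. With zero-point energy the step shows a barrier that comes to 19.4 kcal/mol above the separated molecules, in electronic energy with zero-point energy at ωB97M-V/def2-TZVP//B3LYP-D3(BJ)/def2-SVP in the gas phase. The next entry is a barrier that comes to 18.5 kcal/mol above the separated molecules, in enthalpy at ωB97M-V/def2-TZVP//B3LYP-D3(BJ)/def2-SVP in the gas phase. Free energy comes after that, with a barrier that comes to 30.6 kcal/mol above the separated molecules, in free energy (harmonic, 1 atm) at ωB97M-V/def2-TZVP//B3LYP-D3(BJ)/def2-SVP in the gas phase. Changing the handling of the low modes gives a barrier that comes to 31.0 kcal/mol above the separated molecules, in free energy (low modes after Grimme, 1 atm) at ωB97M-V/def2-TZVP//B3LYP-D3(BJ)/def2-SVP in the gas phase. The standard state of a free energy for dissolved molecules is the fixed concentration at which each species is taken to be present. On that footing the low-mode treatment gives a barrier that comes to 29.1 kcal/mol above the separated molecules, in free energy (low modes after Grimme, 1 M) at ωB97M-V/def2-TZVP//B3LYP-D3(BJ)/def2-SVP in the gas phase. The harmonic treatment gives a barrier that comes to 28.7 kcal/mol above the separated molecules, in free energy (harmonic, 1 M) at ωB97M-V/def2-TZVP//B3LYP-D3(BJ)/def2-SVP in the gas phase.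

There is still the question of where the count begins. A second zero gives the step a barrier that comes to 23.6 kcal/mol above the complex of the two partners, in electronic energy at ωB97M-V/def2-TZVP//B3LYP-D3(BJ)/def2-SVP in the gas phase. The same zero also gives a barrier that comes to 25.1 kcal/mol above the complex of the two partners, in free energy (low modes after Grimme, 1 atm) at ωB97M-V/def2-TZVP//B3LYP-D3(BJ)/def2-SVP in the gas phase.

Last, where does the step lead? The two ends of the path give a -34.6 kcal/mol reaction energy between the minima at the two ends of the path, in electronic energy at ωB97M-V/def2-TZVP//B3LYP-D3(BJ)/def2-SVP in the gas phase. Another level gives a -24.3 kcal/mol reaction energy between the minima at the two ends of the path, in electronic energy at B3LYP-D3(BJ)/def2-SVP in the gas phase. The separated molecules give a -40.4 kcal/mol reaction energy between the separate, relaxed molecules of the two sides, in electronic energy at ωB97M-V/def2-TZVP//B3LYP-D3(BJ)/def2-SVP in the gas phase. The blind forecast of -46.0 kcal/mol for the reaction energy in electronic energy between the separate, relaxed molecules of the two sides at ωB97M-V/def2-TZVP//B3LYP-D3(BJ)/def2-SVP in the gas phase proved 5.6 kcal/mol too low.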